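`CCS(=O)(=O)[N:6]=[S@:8](c1ccccc1)[CH2:7][CH3:1]`

Start with what sits on the reacting atoms. Sulfur S8 carries a phenyl ring, and it is bonded to C7 of an ethyl chain. It is also doubly bonded to N6, and N6 bears an ethylsulfonyl group. C1, the terminal carbon of that chain, bears hydrogens and nothing else, and H1 is one of them. Here is the step as you would draw it: `CCS(=O)(=O)[N:6]=[S@:8](c1ccccc1)[CH2:7][CH3:1]>>[CH2:1]=[CH2:7].CCS(=O)(=O)[NH:6][S:8]c1ccccc1`. The step drawn here, read from left to right, is a syn elimination of a sulfilimine over five centres, the nitrogen taking the beta hydrogen, giving an alkene and a sulfenamide. Which bonds are at stake? H1-N6 forms, H1-C1 breaks and C7-S8 breaks, while C1-C7 rises to a double bond and N6-S8 drops to a single bond.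

What should you expect from these structures alone? The forecaster reasoned that the phenyl group on S8 would help the sulfur as C7-S8 stretches, and that this would lower the barrier. It argued that the ethylsulfonyl group would make N6 a poor base, which would raise the barrier. The estimate would then come from balancing the two effects. The forecaster thought of N6 as the basic end and of C7-S8 as a weak bond, so it expected H1 to shift partway to N6 while C7-S8 would only begin to stretch. It expected the cleavage of C7-S8 to complete afterward. The forecaster judged the step moderately endothermic, so it expected a central transition state. It also expected a single stage with no intermediate.

Now you can walk the path with the calculation. Two conventions come with it. Unless something else is named, barriers are counted from the minimum at the reactant end of the path and given in electronic energy, in the gas phase, at B3LYP-D3(BJ)/def2-SVP. The bond orders are of Wiberg's kind, in the IAO basis.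

Keep your eye on H1 and on S8 during the climb: at 23% of the stretch of the path in which the bonds change, the electronic energy at B3LYP-D3(BJ)/def2-SVP in the gas phase is 13.5 kcal/mol above the minimum at the reactant end of the path, with H1-N6 at 1.91 Å (bond order 0.07), H1-C1 at 1.11 Å (0.86), C7-S8 at 2.06 Å (0.77). Where does the transition state lie? 58% of the stretch of the path in which the bonds change lies before the transition state. Turn to H1-N6, H1-C1 and C7-S8 at that transition state: at 58% of the stretch of the path in which the bonds change, the electronic energy at B3LYP-D3(BJ)/def2-SVP in the gas phase is 21.3 kcal/mol above the minimum at the reactant end of the path, with H1-N6 at 1.46 Å (bond order 0.32), H1-C1 at 1.26 Å (0.57), C7-S8 at 2.41 Å (0.44).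

How high is this climb? The calculation finds a 33.5 kcal/mol barrier above the minimum at the reactant end of the path, in electronic energy at ωB97M-V/def2-TZVP//B3LYP-D3(BJ)/def2-SVP in the gas phase. The path's own barrier is a 21.3 kcal/mol barrier above the minimum at the reactant end of the path, in electronic energy at B3LYP-D3(BJ)/def2-SVP in the gas phase. The blind forecast of 28.0 kcal/mol for the barrier in electronic energy above the minimum at the reactant end of the path at B3LYP-D3(BJ)/def2-SVP in the gas phase was 6.7 kcal/mol too high.

On the position of the transition state, the blind forecast that the transition state would be central holds: at the transition state the three forming and breaking bonds stand, on average, at 44% of their change in bond order; under 40% counts as early and over 60% as late, so it is central; the per cent of the stretch measures something else, the place on the way. Do the bonds change together or one after the other? Along the path H1-C1 and H1-N6 change together. Now the sequence: the blind forecast that H1-N6 would change before C7-S8 along the path has the numbers leaning against it: the bond orders put C7-S8 ahead, though not by enough on every measure for a firm call. The forecast that the path would run in one stage holds: the path has a single stage.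

Finally, at 58% of the stretch of the path in which the bonds change, the path is not yet at its end: the energy there lies 29.5 kcal/mol above the minimum at the product end of the path. The calculation gives a -8.2 kcal/mol reaction energy between the minima at the two ends of the path, in electronic energy at B3LYP-D3(BJ)/def2-SVP in the gas phase. A basis as small as def2-SVP describes oxidised sulfur poorly. On the same geometries the more reliable ωB97M-V/def2-TZVP gives this step a reaction energy of -0.1 kcal/mol.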